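`CC(C)(C)c1cnc(CSc2cnc(N[C:5](=O)[C@H:9]3[CH2:1][CH2:7][C@H:3]([CH3:6])[NH:2][CH2:4]3)s2)o1`

Both stereocentres, C3 and C9, keep their configuration on either side of this step, and every bond stays in place, from the piperidine ring out through the amide and the thiazole to the oxazole with its tert-butyl group. The molecule is `CC(C)(C)c1cnc(CSc2cnc(N[C:5](=O)[C@H:9]3[CH2:1][CH2:7][C@H:3]([CH3:6])[NH:2][CH2:4]3)s2)o1`. What happens here is a piperidine ring passing out of its chair. The ring runs C3-C7-C1-C9-C4-N2 and closes through the N2-C3 bond. Both energies and geometries were computed with OrbMol v2, which is a neural network potential. C3 stands beside the ring nitrogen and carries the methyl carbon C6, while N2 is a secondary amine nitrogen carrying H2. C9 lies across C4 from N2 and carries the amide carbonyl carbon C5. C7 and C1 are ring methylene carbons between the substituted positions, and C4 is the methylene carbon between N2 and C9. Beyond C5, the amide nitrogen leads to the thiazole, and a methylene and sulfur link joins the thiazole to the oxazole.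

The drawing leaves several matters open. How do the groups on C3, C9 and N2 stand at the start? What shape does the ring reach at the far end of the step? How far does the ring pucker at each point, and does the geometry at N2 change along the way? Does the arm on C9 stay still while the ring moves? What does the motion cost in energy?

In the chair, C6 on C3 is axial, C5 on C9 is axial and H2 on N2 is axial. The path starts from this chair, which need not be the lower one. The two minima are a chair and a boat-like form. The potential mimics ωB97M-V in def2-TZVPD. The ring's puckering amplitude reads 0.54 Å at the transition state, against 0.53 Å in the chair and 0.73 Å in the boat-like form. The total of the bond angles around N2 reads 335° in the transition state, against about 330° in the chair and about 335° in the boat-like form. The group joined through C9-C5 turns as well.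

Numbers mean gas-phase electronic energy, measured from the starting minimum. The step from the chair meets a 10.5 kcal/mol barrier. The path was followed from a single initial conformer. The end lies 5.3 kcal/mol above the start. The boat-like form, for its part, faces a barrier of 5.2 kcal/mol for the way back. The opposite chair lies beyond this step and was left out.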